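Two bonds have to be made in `C[c:7]1[cH:2][cH:4]c(=O)o[cH:3]1.C[C:5]#[C:8]C>>C[C:7]1=[CH:2][C@H:4]2C(=O)O[C@@H:3]1[C:8](C)=[C:5]2C`: C4-C5 and C3-C8, and no bond is drawn as breaking. As drawn, from left to right, this step is a Diels-Alder reaction of a 2-pyrone with an alkyne. The pyrone is a six-membered ring with one ring oxygen and a carbonyl group beside that oxygen. Around the ring, C3 stands on the ring oxygen, C4 on the carbonyl carbon, and between C3 and C4 lie C7, which bears the methyl group, and C2. The alkyne contributes C5 and C8, and each of these two carbons bears a methyl group.

C4 takes up C5 and C3 takes up C8, so C3 and C4 become the bridgehead carbons of the product as drawn, each still bearing its hydrogen. One bridge between them is the ester group, one runs through C7 and C2, and one runs through C8 and C5. Other bonds shift too. The charges are IAO charges and the bond orders are of Wiberg's kind, in the IAO basis. In the ring, C4-C2 and C7-C3 each drop to a single bond and C2-C7 rises to a double bond, and C5-C8 goes from a triple to a double bond.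

What the path does with these atoms takes energies to tell. Barriers are counted from the complex of the two partners; unless something else is named they are given in electronic energy, in the gas phase, at B3LYP-D3(BJ)/def2-SVP. The atoms to watch are the pairs that have to bond, C4 with C5 and C3 with C8: at 25% of the stretch of the path in which the bonds change the electronic energy at B3LYP-D3(BJ)/def2-SVP in the gas phase is 24.9 kcal/mol above the complex of the two partners, with C4-C5 at 2.47 Å (bond order 0.15), C3-C8 at 2.31 Å (0.20).

Where does the transition state lie? The transition state lies at 39% of the stretch of the path in which the bonds change. How high does it stand? In the calculation, the climb comes out as a barrier of 27.5 kcal/mol in electronic energy above the complex of the two partners at B3LYP-D3(BJ)/def2-SVP in the gas phase, with a barrier of 29.7 kcal/mol in electronic energy above the complex of the two partners at ωB97M-V/def2-TZVP//B3LYP-D3(BJ)/def2-SVP in the gas phase beside it. How far have the two forming bonds come by then? The two forming bonds have made 34% of their change in bond order at the transition state, on average: by that measure (under 40% early, over 60% late) it is early; where it lies on the way, in per cent of the stretch, is another measure.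

Back to the same two pairs of atoms, C4 with C5 and C3 with C8: at 75% of the stretch of the path in which the bonds change the electronic energy at B3LYP-D3(BJ)/def2-SVP in the gas phase is 4.8 kcal/mol above the complex of the two partners, with C4-C5 at 1.96 Å (bond order 0.71), C3-C8 at 1.70 Å (0.85). The point at 75% of that stretch is not the path's end: its energy stands 34.5 kcal/mol above the minimum at the product end of the path. For the step as a whole, the calculation finds a reaction energy of -29.7 kcal/mol in electronic energy between the minima at the two ends of the path at B3LYP-D3(BJ)/def2-SVP in the gas phase.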